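`C[C:1](=O)[O:3]/[C:5](C)=[CH:4]\[C:9](c1cccnc1)=[O:2]`

An acetyl group on O3 and a pyridine ring on C9 stand at the two ends of the reacting chain in `C[C:1](=O)[O:3]/[C:5](C)=[CH:4]\[C:9](c1cccnc1)=[O:2]>>C[C:1](=O)[O:2]/[C:9](c1cccnc1)=[CH:4]\[C:5](C)=[O:3]`. As drawn, from left to right, this step is a 1,5-shift of an acyl group between the two oxygens of an enol ester of a 1,3-dicarbonyl compound.

What is the reactant? Its chain runs from O3 through C5 and C4 to C9 and ends at O2. C5 carries a methyl group as well as O3, and a double bond joins it to C4. C4 carries one hydrogen. C9 is a ketone carbon: it holds O2 by a double bond and carries the pyridine ring, attached through a ring carbon one atom removed from the ring nitrogen. As drawn, O3 and C9 stand on the same side of the C4-C5 double bond.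

Which atoms make up the acyl group? C1 is the carbonyl carbon of the acetyl group. It carries a methyl group and a doubly bonded oxygen without a label, and a single bond ties it to O3. Both of these substituents stay on C1 in the product.

Which bonds change? One bond forms and one breaks: O2-C1 forms and O3-C1 breaks, so C1 exchanges one oxygen partner for the other. Along the chain between the two oxygens, C5-O3 rises to a double bond and C9-C4 rises to a double bond, while O2-C9 drops to a single bond and C4-C5 drops to a single bond.

What is new in the product? In `C[C:5](=[O:3])/[CH:4]=[C:9](\[O:2][C:1](C)=O)c1cccnc1` the ester oxygen is O2, on C9, and the ketone stands at C5, with O3 as its carbonyl oxygen. O2 and C5 stand on the same side of the C4-C9 double bond. Both molecules are neutral as drawn, and they are isomers.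

Counted from the reactant at its lowest located minimum; in this class one molecule passes through the saddle point; all at B3LYP-D3(BJ)/def2-SVP, geometries and harmonic frequencies too, as an ideal gas at 298.15 K and 1 atm. Added here are the changes in zero-point energy and thermal enthalpy and the entropy term, which is minus the temperature times the change in entropy. This reaction's barrier: 12.1 kcal/mol in electronic energy, 12.8 kcal/mol in free energy; the correction is +0.7 kcal/mol. The entropy term alone comes to +1.8 kcal/mol: a single molecule keeps its translation and nearly all its rotation on the way to the saddle point. 213 reactions counted for the class: a median correction of +0.7 kcal/mol, four in five between -0.2 kcal/mol and +1.6 kcal/mol; here it lies inside that range. What to try on a further reaction of the class: add 0.7 kcal/mol, allow a margin of 0.9 kcal/mol; at least four cases in five stayed inside that. For this reaction the sum is 12.8 kcal/mol, the computed barrier 12.8 kcal/mol: a gap of 0.0 kcal/mol, inside the margin.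

How often such an estimate holds was counted on some computed cases of the class; for further cases it may hold less often.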